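Two bonds have to be made and one broken in the reaction as drawn, `CC(C)(CC#N)[C:4]#[CH:9].C[BH:6]C>>CC(C)(CC#N)[C:4](=[CH2:9])[B:6](C)C`: C4-B6 forms, C9-H6 forms and B6-H6 breaks. The step drawn here, read from left to right, is a hydroboration of an alkyne by a free monomeric borane, boron and hydrogen adding to one side over four centres. On the left stands `[CH:9]#[C:4]C(C)(C)CC#N`, an alkyne with its triple bond between C4 and C9 at the end of the chain. C9 is the terminal carbon and carries one hydrogen of its own. C4 is the inner alkyne carbon and is joined to a carbon that bears two methyl groups and a methylene group, and that methylene group ends in a cyano group. The partner is `C[BH:6]C`, dimethylborane, in which B6 carries two methyl groups and H6. On the right stands one molecule, `[CH2:9]=[C:4]([B:6](C)C)C(C)(C)CC#N`, an alkenylborane. The new bond C4-B6 joins boron to the inner carbon, and the new bond C9-H6 joins the hydrogen to the terminal carbon. B6-H6 is lost: H6 passes from boron to C9. C4-C9, triple on the left, is drawn double on the right. On the product side C4 has three partners: B6, C9 and the carbon with the two methyl groups. C9 there is a methylene end, holding the former H6 and its original hydrogen. Reaction energies are differences between the separate, relaxed molecules of the two sides; the comparison is of electronic energies in the gas phase; both levels are run on one set of geometries, from B3LYP-D3(BJ)/def2-SVP. For this step the calculation gives a reaction energy of -49.5 kcal/mol at B3LYP-D3(BJ)/def2-SVP and of -44.7 kcal/mol at B3LYP-D3(BJ)/def2-TZVP: the reaction energy shifts by +4.8 kcal/mol. Over 104 counted steps of this class, the shift has a median of +4.4 kcal/mol, eight of ten from +4.0 kcal/mol to +5.3 kcal/mol; this step, one of those counted, lies inside that span. As to a further step of the class, the reaction energy at B3LYP-D3(BJ)/def2-TZVP is estimated as the one at B3LYP-D3(BJ)/def2-SVP plus 4.4 kcal/mol, with a margin of 0.9 kcal/mol, that span's farthest reach from its median; such a margin covers the move from one level to the other and says nothing of the error left at the second. For this step the rule yields -49.5 kcal/mol plus 4.4 kcal/mol, that is -45.1 kcal/mol; the value computed at B3LYP-D3(BJ)/def2-TZVP is -44.7 kcal/mol; the difference, 0.4 kcal/mol, is inside the margin.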